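`COC(=O)[C:4]1=[CH:5]C[CH:3]=[CH:9]1.FC(F)(F)[CH:1]=[O:2]`

Two bonds have to be made: C5-C1 forms and C3-O2 forms. No bond is lost outright. The partners are the cyclopentadiene ester `COC(=O)[C:4]1=[CH:5]C[CH:3]=[CH:9]1` and the trifluoromethyl aldehyde `FC(F)(F)[CH:1]=[O:2]`.

What happens to the bonds in between? In the ring of the drawn ester, C4 bears the ester group and is doubly bonded to C5, while C3 is doubly bonded to C9. C5-C4 drops to a single bond, and C9-C3 drops to a single bond. C4-C9 rises to a double bond. In the aldehyde, C1-O2 drops to a single bond. What results is the bicyclic ether `COC(=O)[C:4]1=[CH:9][C@H:3]2C[C@@H:5]1[C@@H:1](C(F)(F)F)[O:2]2`, in which O2 bridges C3 and C1, and C1 still carries the trifluoromethyl group.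

What does the saddle point look like? The reacting atoms C1, O2, C3, C9, C4 and C5 form a ring of six atoms there, and the arrangement is endo. This saddle point and the minima on both sides were optimised at B3LYP-D3(BJ)/def2-SVP in the gas phase. All other levels are single points on those geometries.

How are the energies counted? Throughout, the level is B3LYP-D3(BJ)/def2-SVP in the gas phase and the energies are given in electronic energy, unless something else is named; a barrier is counted from the separated molecules.

How far does the barrier of this one step differ from level to level? That is open until each of the other three levels has been set against the geometry's own.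

What does leaving out the dispersion correction while keeping the basis set do? Set against B3LYP-D3(BJ)/def2-SVP, B3LYP/def2-SVP//B3LYP-D3(BJ)/def2-SVP raises the barrier, counted from the separated molecules, by 8.2 kcal/mol, both in electronic energy in the gas phase.

What does changing only the basis set do? Set against B3LYP-D3(BJ)/def2-SVP, B3LYP-D3(BJ)/6-31G(d)//B3LYP-D3(BJ)/def2-SVP moves the barrier, counted from the separated molecules, by 0.8 kcal/mol, which counts as about the same, both in electronic energy in the gas phase.

What does the level with both another functional and another basis set do? Set against B3LYP-D3(BJ)/def2-SVP, ωB97X-D/6-311+G(d,p)//B3LYP-D3(BJ)/def2-SVP raises the barrier, counted from the separated molecules, by 6.0 kcal/mol, both in electronic energy in the gas phase.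

How high, then, are the barriers themselves? The geometry's own level yields a 6.9 kcal/mol barrier in electronic energy above the separated molecules at B3LYP-D3(BJ)/def2-SVP in the gas phase. Next stands a 15.1 kcal/mol barrier in electronic energy above the separated molecules at B3LYP/def2-SVP//B3LYP-D3(BJ)/def2-SVP in the gas phase. With the other basis set the calculation finds a 6.0 kcal/mol barrier in electronic energy above the separated molecules at B3LYP-D3(BJ)/6-31G(d)//B3LYP-D3(BJ)/def2-SVP in the gas phase. The remaining single points come to a 12.9 kcal/mol barrier in electronic energy above the separated molecules at ωB97X-D/6-311+G(d,p)//B3LYP-D3(BJ)/def2-SVP in the gas phase.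

Where does the product lie relative to the two partners? The optimisation level has a reaction energy of -19.4 kcal/mol in electronic energy between the separate, relaxed molecules of the two sides at B3LYP-D3(BJ)/def2-SVP in the gas phase. The second level in the same order has a reaction energy of -11.8 kcal/mol in electronic energy between the separate, relaxed molecules of the two sides at B3LYP/def2-SVP//B3LYP-D3(BJ)/def2-SVP in the gas phase. The third has a reaction energy of -20.0 kcal/mol in electronic energy between the separate, relaxed molecules of the two sides at B3LYP-D3(BJ)/6-31G(d)//B3LYP-D3(BJ)/def2-SVP in the gas phase. The fourth has a reaction energy of -18.6 kcal/mol in electronic energy between the separate, relaxed molecules of the two sides at ωB97X-D/6-311+G(d,p)//B3LYP-D3(BJ)/def2-SVP in the gas phase.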